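`C[Se@@:3](=[O:2])[C@:6](C)(CCc1ccco1)[CH3:9]>>C[Se:3][OH:2].C[C:6](CCc1ccco1)=[CH2:9]`

`CCC(=O)CC[C@@:6](C)([CH3:9])[Se@@:3](C)=[O:2]>>CCC(=O)CC[C:6](C)=[CH2:9].C[Se:3][OH:2]`

As drawn, from left to right, either reaction is a selenoxide syn elimination.

In both reactions the reacting core is the same: a selenoxide whose selenium atom, Se3, carries a methyl group, the oxygen O2 and the tertiary carbon C6. C6 in turn bears a spectator methyl group, the methyl carbon C9 with its hydrogen H9, and a chain of two methylene groups. In each member O2 takes up H9 from C9: H9-O2 forms, while H9-C9 breaks and C6-Se3 breaks. C9-C6 rises to a double bond, and Se3-O2 drops to a single bond. The one change lies at the end of the chain. In the 2-furyl member the chain ends in a furan ring, a five-membered ring with one oxygen, joined through its carbon next to that oxygen. In the propanoyl member the chain ends in a ketone carbonyl carbon that carries an ethyl group. In either case the changed group sits on the second methylene group counted from C6, on none of the reacting atoms and next to none of them. Each reaction gives two products. One is methylselenenic acid, the same in both, with the former H9 on O2 and O2 on Se3. The other is an alkene with the terminal methylene C9 double-bonded to C6: the 2-furyl member's keeps the furan ring, the propanoyl member's keeps the ketone.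

Either member's barrier starts from the reactant at its lowest located minimum; gaps of 1.0 kcal/mol or less are left uncalled; the geometries come from B3LYP-D3(BJ)/def2-SVP for both levels; electronic energy and the gas phase hold for every barrier here.

For the 2-furyl member the barrier at B3LYP-D3(BJ)/def2-SVP is 17.5 kcal/mol, for the propanoyl member it is 18.9 kcal/mol: the two lie 1.4 kcal/mol apart, and the 2-furyl member has the lower barrier.

At B3LYP-D3(BJ)/def2-TZVP the barrier is 20.0 kcal/mol for the 2-furyl member and 21.5 kcal/mol for the propanoyl member: the 2-furyl member has the lower one, by 1.5 kcal/mol.

The 2-furyl member's barrier moves by +2.5 kcal/mol from B3LYP-D3(BJ)/def2-SVP to B3LYP-D3(BJ)/def2-TZVP, the propanoyl member's by +2.6 kcal/mol; the gap, the propanoyl member's barrier less the 2-furyl member's, goes from +1.4 kcal/mol to +1.5 kcal/mol: a move of 0.1 kcal/mol.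

For the 62 pairs counted in this class, which 64 reactions make up, the same change of level moves a barrier by 2.5 kcal/mol in the median and a pair's gap by 0.5 kcal/mol, sizes without sign; eight of ten gaps move by 1.0 kcal/mol or less; of the 48 pairs whose gap is called at B3LYP-D3(BJ)/def2-SVP, the order is kept at B3LYP-D3(BJ)/def2-TZVP by 43, turned round by none and too close to call for 5; the count holds this pair too.

With a further pair of the class in view, the gap at B3LYP-D3(BJ)/def2-SVP stands for the gap at B3LYP-D3(BJ)/def2-TZVP, give or take 1.0 kcal/mol in eight cases of ten; against a gap's 0.5 kcal/mol, a barrier's own median move is 2.5 kcal/mol: twice as much or more; how true either level is lies outside these numbers.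

Here the gap moves by 0.1 kcal/mol and so lies within the 1.0 kcal/mol that eight of ten keep; the order of the two holds, with the 2-furyl member the lower at B3LYP-D3(BJ)/def2-SVP as at B3LYP-D3(BJ)/def2-TZVP.

How often such an estimate holds was counted on some computed cases of the class; for further cases it may hold less often.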